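Groups at the reacting atoms, from `CC[C@@:5]1(c2ccc(C(C)=O)cc2)[CH2:8][C:1](=O)[O:2]1>>CC[C:5](c1ccc(C(C)=O)cc1)=[CH2:8].O=[C:1]=[O:2]`: C5 carries an ethyl group and a phenyl ring with an acetyl group para to it, C8 is a methylene, and C1 is a carbonyl carbon. As drawn, from left to right, this step is a loss of carbon dioxide from a beta-lactone ([2+2] cycloreversion to an alkene).

Left side: one molecule, `CC[C@@]1(c2ccc(C(C)=O)cc2)CC(=O)O1`, with a four-membered ring of three carbons and one oxygen. Right side: two molecules. One is `C=C(CC)c1ccc(C(C)=O)cc1`, an alkene with a methylene end. The other is carbon dioxide, `O=C=O`.

Two bonds break: C8-C1, between the methylene and the carbonyl carbon, and C5-O2, between the quaternary carbon and the ring oxygen. These two lie on opposite sides of the ring, and cutting both leaves two pairs of ring atoms, C5 with C8 and C1 with O2. Note for later: the right side has no bond between atoms that were unbonded on the left. C8-C5 rises to a double bond, and it is the alkene's double bond. O2-C1 rises to a double bond, and C1 ends up with two double bonds to oxygen, one of them to the old carbonyl oxygen. C5 is the one stereocentre drawn on the left; on the right it is an alkene carbon, with the ethyl group and the ring bearing the acetyl group attached directly to it.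

The geometries, the harmonic frequencies and the energies all come from one level, B3LYP-D3(BJ)/def2-SVP in the gas phase; the class is one in which one molecule becomes two; for both reaction energies the reactant side's energy is taken off the product side's: a difference between the separate, relaxed molecules of the two sides. This step's reaction energy is -7.5 kcal/mol in electronic energy and -9.9 kcal/mol with zero-point energy: a correction of -2.4 kcal/mol. Zero-point energy is what vibrations hold even at absolute zero; two molecules made from one have fewer vibrations together than the one had. Leaving the class aside and counting all 8,144 computed steps in which one molecule becomes two, none larger than 24 non-hydrogen atoms, the corrections have their median at -3.8 kcal/mol; -5.0 kcal/mol to -2.4 kcal/mol holds four in five; so a step of no known class is estimated by its electronic reaction energy less 3.8 kcal/mol, with 1.4 kcal/mol as the margin. -2.6 kcal/mol is the median correction of 172 counted steps of this one class; four in five of them lie from -3.2 kcal/mol to -2.3 kcal/mol; the step told here stands inside that range. On a further step of the class the estimate of the reaction energy with zero-point energy is its electronic reaction energy less 2.6 kcal/mol, give or take 0.6 kcal/mol, as far as that range reaches from the median; neither margin says how accurate a reaction energy is at this level: each measures the spread of the correction. Worked on this step, the rule by the count of molecules gives -11.3 kcal/mol; computed: -9.9 kcal/mol; 1.4 kcal/mol apart, inside the count's margin of 1.4 kcal/mol. The class's rule on this step: -7.5 kcal/mol less 2.6 kcal/mol gives -10.1 kcal/mol, 0.2 kcal/mol from the computed -9.9 kcal/mol, inside the class's margin of 0.6 kcal/mol; here the class's rule comes nearer.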